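Student: What happens, bond by bond, when `CC(O)(O)OC=O` falls apart into `CC(=O)O` and `O=CO`, and how high is the climb?

Tutor: Start with what the drawing tells you. With the reacting atoms labelled, the starting molecule is `C[C:8](O)([OH:5])[O:7][CH:3]=O`. C8 is a tetrahedral carbon that carries four groups: a methyl group, an unlabelled hydroxyl group, the hydroxyl oxygen O5, and the bridging oxygen O7. O7 in turn holds the formyl carbon C3, which bears one hydrogen and a carbonyl oxygen. The products are `C[C:8](O)=[O:7]` and `O=[CH:3][OH:5]`. Compare the two sides. C3-O5 forms. C3-O7 breaks. C8-O5 breaks. C8-O7 rises to a double bond. O5 keeps its hydrogen throughout, so no proton has to move. The four reacting atoms C8, O5, C3 and O7 make up a ring of four atoms at the transition state.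

Now to what somebody might say who had only these drawings. The forecaster pictured O5 as an internal nucleophile that would attack the formyl carbon. It reasoned that the other hydroxyl and the methyl group on C8 would support positive character there. The forecaster judged that a four-membered transition ring should be costly, and it thought that a tetrahedral carbon ready to release a carbonyl would ease the cost somewhat. The forecaster reasoned that the new bond to C3 would compete directly with the old one, so it expected C3-O7 to give way before C8-O5. It therefore expected two recognisable stages through one saddle point. The transition state should, in the forecaster's view, lie midway between the two ends.

Two conventions come before the numbers. For the energies, the level is B3LYP-D3(BJ)/def2-SVP in the gas phase and the energies are given in electronic energy, unless something else is named; a barrier is counted from the minimum at the reactant end of the path. For the bonds, charges are IAO charges and bond orders are Wiberg bond orders in the IAO basis.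

Now walk the path from the reactant end, and watch the lengths and bond orders around O5 and C3 at each stop. At a point on the way up, 24% into the stretch of the path in which the bonds change, the electronic energy at B3LYP-D3(BJ)/def2-SVP in the gas phase stands at 19.2 kcal/mol above the minimum at the reactant end of the path; C3-O5 is 2.17 Å long (bond order 0.08), C3-O7 is 1.39 Å long (0.97), C8-O5 is 1.46 Å long (0.89).

Where is the top? In the calculation, the transition state comes at 57% of the stretch of the path in which the bonds change. The climb to it comes out as a 44.4 kcal/mol barrier in electronic energy above the minimum at the reactant end of the path at B3LYP-D3(BJ)/def2-SVP in the gas phase. On the same geometries the second method gives a 44.9 kcal/mol barrier in electronic energy above the minimum at the reactant end of the path at ωB97M-V/def2-TZVP//B3LYP-D3(BJ)/def2-SVP in the gas phase. On the height, the blind forecast of 31.0 kcal/mol for the barrier in electronic energy above the minimum at the reactant end of the path at B3LYP-D3(BJ)/def2-SVP in the gas phase came out 13.4 kcal/mol too low. On the place of the saddle point, the blind forecast that the transition state would be central holds: judged by how far the bond changes have come, the transition state is central.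

What do the changing bonds look like at the top itself? There, at the transition state, C8-O5 is further along than C3-O7, and at the transition state, C3-O5 and C3-O7 are about equally far along.

On the sequence along the whole path, the blind forecast that C3-O7 would change before C8-O5 along the path has the numbers leaning against it: they put C8-O5 ahead, though not by enough on every measure for a firm call. On the form of the path, the forecast that the path would run in two stages does not hold: the path has a single stage.

The final stop lies near the product end of the path: 97% into the stretch of the path in which the bonds change, the electronic energy at B3LYP-D3(BJ)/def2-SVP in the gas phase stands at 7.0 kcal/mol above the minimum at the reactant end of the path; C3-O5 is 1.36 Å long (bond order 1.07), C3-O7 is 2.15 Å long (0.08), C8-O5 is 2.46 Å long (0.01).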